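`Fc1ccc([N:2]=[N+:6]=[N-:5])cc1.C1CC1[C:8]#[CH:3]`

I start with a ring of five atoms, N2, N6, N5, C3 and C8, the reacting atoms at the saddle point of this step: `Fc1ccc([N:2]=[N+:6]=[N-:5])cc1.C1CC1[C:8]#[CH:3]>>Fc1ccc(-[n:2]2[n:6][n:5][cH:3][c:8]2C2CC2)cc1`. Now I read the structures. On the left, the chain N2, N6, N5 hangs on the fluorinated benzene ring through N2. N6 carries the formal plus charge and N5 the formal minus charge. In the second molecule, C8 and C3 are joined by a triple bond. C8 carries the cyclopropyl group and C3 carries a hydrogen. On the right, N2 is bonded to C8 and N5 is bonded to C3. So two bonds form: N2-C8 and N5-C3. The step drawn here, read from left to right, is a 1,3-dipolar cycloaddition of an azide to an alkyne.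

I fix the structures next. The saddle point and the minima on both sides were optimised at B3LYP-D3(BJ)/def2-SVP. Each other level here is a single point on those structures. I have three questions. How high is the barrier at the level of the geometry? What does the whole step release or cost? How far do these numbers differ at the other levels?

Here the level is B3LYP-D3(BJ)/def2-SVP in the gas phase, energies are told in electronic energy and a barrier is measured from the separated molecules, save where something else is named. For the saddle point, the calculation gives a barrier of 13.2 kcal/mol at B3LYP-D3(BJ)/def2-SVP in the gas phase, in electronic energy, above the separated molecules. The whole step comes out with a reaction energy of -70.8 kcal/mol at B3LYP-D3(BJ)/def2-SVP in the gas phase, in electronic energy, between the separate, relaxed molecules of the two sides.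

I hold the structures still and move on. The next single point on the saddle point yields a barrier of 19.4 kcal/mol at M06-2X/6-311+G(d,p)//B3LYP-D3(BJ)/def2-SVP in the gas phase, in electronic energy, above the separated molecules. For the whole step, I get a reaction energy of -70.9 kcal/mol at M06-2X/6-311+G(d,p)//B3LYP-D3(BJ)/def2-SVP in the gas phase, in electronic energy, between the separate, relaxed molecules of the two sides. Now the shift against the geometry's own level: from B3LYP-D3(BJ)/def2-SVP to M06-2X/6-311+G(d,p)//B3LYP-D3(BJ)/def2-SVP the barrier, counted from the separated molecules, rises by 6.2 kcal/mol; both barriers are in electronic energy in the gas phase.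

One more single point remains. On the saddle point it brings a barrier of 20.8 kcal/mol at ωB97X-D/def2-TZVP//B3LYP-D3(BJ)/def2-SVP in the gas phase, in electronic energy, above the separated molecules. The step as a whole stands at a reaction energy of -70.9 kcal/mol at ωB97X-D/def2-TZVP//B3LYP-D3(BJ)/def2-SVP in the gas phase, in electronic energy, between the separate, relaxed molecules of the two sides. I close with the shift for this one: from B3LYP-D3(BJ)/def2-SVP to ωB97X-D/def2-TZVP//B3LYP-D3(BJ)/def2-SVP the barrier, counted from the separated molecules, rises by 7.6 kcal/mol; both barriers are in electronic energy in the gas phase.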